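Start with what you can read off the drawing, `O=[C:4]1[O:8][CH2:6][CH:7]=[CH:5][C@H:1]1C(F)(F)F`. C1 carries a trifluoromethyl group and one hydrogen, and it is bonded to the carbonyl carbon C4 on one side and to the alkene carbon C5 on the other. C4 holds the carbonyl oxygen and is bonded to the ring oxygen O8. O8 leads on to the methylene carbon C6, and C6 is bonded to C7, the other end of the alkene. The drawing shows one ring of six atoms.

What has to happen for carbon dioxide to leave? Two bonds break, C1-C4 and C6-O8. C4 departs with both of its oxygens, and O8-C4 rises to a double bond. In the carbon chain that stays behind, C1-C5 rises to a double bond and C7-C6 rises to a double bond, while C5-C7 drops to a single bond. You are left with a diene that ends in the methylene carbon C6 at one end and carries the trifluoromethyl group on C1 at the other.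

So where is the fork? Both paths start from the same ring, make the same bond changes and release the same carbon dioxide. They part only at the diene. One path is `O=[C:4]1[O:8][CH2:6][CH:7]=[CH:5][C@H:1]1C(F)(F)F>>O=[C:4]=[O:8].FC(F)(F)/[CH:1]=[CH:5]\[CH:7]=[CH2:6]`, which gives the Z-alkene `[CH2:6]=[CH:7]/[CH:5]=[CH:1]\C(F)(F)F`, with the trifluoromethyl group and C7 on the same side of C1-C5. The other is `O=[C:4]1[O:8][CH2:6][CH:7]=[CH:5][C@H:1]1C(F)(F)F>>O=[C:4]=[O:8].FC(F)(F)/[CH:1]=[CH:5]/[CH:7]=[CH2:6]`, which gives the E-alkene `C=C/C=C/C(F)(F)F`, with those two groups on opposite sides.

What should you expect from the structures alone? The forecaster pictured a boat-like ring during the opening. The forecaster reasoned that the position of the trifluoromethyl group on C1 would fix the arrangement of the diene. An outward group would give the E-alkene, and an inward group would give the Z-alkene. The inward group should press against the C6 methylene as the ring flattened; the forecaster mistakenly thought it would also press against the C7 hydrogen, which in the ring points outward, away from the group. The forecaster thought that the electronic pull of the group would be equal on both paths, and that the preference would come almost entirely from its size. The forecaster expected that the E-alkene path would have the lower barrier. It guessed a figure for the gap between the two paths as well.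

Energies are given in electronic energy at ωB97M-V/def2-TZVP//B3LYP-D3(BJ)/def2-SVP in the gas phase, unless something else is named, and a barrier is counted from the reactant at its lowest located minimum. As to the order of the two barriers, the blind forecast that the E-alkene path would have the lower barrier holds: the barrier in electronic energy above the reactant at its lowest located minimum at ωB97M-V/def2-TZVP//B3LYP-D3(BJ)/def2-SVP in the gas phase on the E-alkene path, 46.0 kcal/mol, is lower than that on the Z-alkene path, 52.2 kcal/mol. The blind forecast of 3.5 kcal/mol for the gap by which the E-alkene path would lie below the other, both barriers taken in electronic energy above the reactant at its lowest located minimum at ωB97M-V/def2-TZVP//B3LYP-D3(BJ)/def2-SVP in the gas phase, came out 2.7 kcal/mol too small. In the calculation, the E-alkene path is favoured over the Z-alkene path, of the paths computed, and the barrier in electronic energy above the reactant at its lowest located minimum at ωB97M-V/def2-TZVP//B3LYP-D3(BJ)/def2-SVP in the gas phase of the Z-alkene path lies 6.2 kcal/mol above that of the E-alkene path.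

Now look inside the two saddle points. Where along the path do they stand? The transition state is central in both paths. Bond orders are Wiberg bond orders in the IAO basis, at B3LYP-D3(BJ)/def2-SVP. What about the two breaking bonds? At the Z-alkene transition state, C6-O8 is further along than C1-C4, and at the E-alkene transition state, C6-O8 is further along than C1-C4. Set the two structures side by side, and the two paths are about the same in the C1-C4 distance, the C6-O8 distance, the mean share of their change in bond order that the two breaking bonds have made and the synchronicity, all at the transition state.

How do the products compare with the ring you started from? The Z-alkene path comes to a reaction energy of 1.1 kcal/mol in electronic energy between the separate, relaxed molecules of the two sides at ωB97M-V/def2-TZVP//B3LYP-D3(BJ)/def2-SVP in the gas phase on the Z-alkene path. The E-alkene path comes to a reaction energy of -1.6 kcal/mol in electronic energy between the separate, relaxed molecules of the two sides at ωB97M-V/def2-TZVP//B3LYP-D3(BJ)/def2-SVP in the gas phase on the E-alkene path.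

One last question: how do the two barriers stand at the level used for the geometries? The barrier in electronic energy above the reactant at its lowest located minimum at B3LYP-D3(BJ)/def2-SVP in the gas phase on the Z-alkene path, 46.2 kcal/mol, is higher than that on the E-alkene path, 40.8 kcal/mol.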